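The forecaster thought of the ring first, and of the double bond it would meet. The step as drawn is `O=c1o[cH:2][cH:7][cH:9][cH:5]1.COC(=O)[C:3](SC)=[CH2:1]>>COC(=O)[C@@:3]1(SC)[C@@H:2]2OC(=O)[C@@H:5]([CH:9]=[CH:7]2)[CH2:1]1`. The step drawn here, read from left to right, is a Diels-Alder reaction of a 2-pyrone with an alkene. Partner A is `O=c1[cH:5][cH:9][cH:7][cH:2]o1`, which bears C2, C5, C7 and C9, and partner B is `[CH2:1]=[C:3](SC)C(=O)OC`, which bears C1 and C3.

The ring of partner A holds five carbons and one oxygen. C2 stands next to the ring oxygen, C5 stands next to the carbonyl carbon, and C7 and C9 lie between them. In partner B, C1 is a methylene end, and C3 carries an ester group and a methylthio group. Two bonds form, C5-C1 and C2-C3. C9-C7 rises to a double bond, C1-C3, C5-C9 and C7-C2 drop to single bonds, and the ring oxygen and its carbonyl carbon stay on as a bridge between C2 and C5.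

The forecaster reasoned that the four carbons from C2 to C5 would act as one unit, and that both new bonds would form in a single transition state. It reasoned that the ester group on C3 would pull electron density away from C1, and that this would make C1 the site that bonds first. The methylthio group was thought to make C3 less ready to bond. The forecaster argued that the ring oxygen would enrich C2 (probably a mistake, as its lone pair enriches C7 and C5 instead), and that the carbonyl group beside C5 would also act on the ring.

From the structures one would expect the two new bonds to form unevenly. C5-C1 should be the advanced bond because it joins the open methylene end to one end of the four-carbon unit. C2-C3 should stay long because it joins two substituted carbons, and C3 would end up quaternary in the product. The forecaster judged the step to be lopsided but still a single event.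

On the cost, the forecaster reasoned that the pyrone would have to give up part of its ring delocalization. The ester group on C3 was thought to help with the partial charge there. The methylthio group would add a further cost. The forecaster guessed a figure for the barrier and a length for each new bond, and it expected a transition state best called central.

Now the optimised saddle point. At the carbonyl end of the ring, this structure has C5-C1 at 1.96 Å at the transition state. The forecast of 2.12 Å for C5-C1 was 0.16 Å too long. At the oxygen end of the ring, the structure has C2-C3 at 2.44 Å. The forecast of 2.60 Å for C2-C3 was 0.16 Å too long. For scale, the path ends with C5-C1 at 1.56 Å at the product end of the path and C2-C3 at 1.56 Å.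

Lengths are one measure of a bond, and there is another: bond orders are Wiberg bond orders in the IAO basis and charges are IAO charges, at B3LYP-D3(BJ)/def2-SVP. The saddle point carries a C5-C1 bond order of 0.54 at the transition state and a C2-C3 bond order of 0.26. C5-C1 has covered 56% of the way to its product bond order, and C2-C3 has covered 27% of the way to its product bond order. The two forming bonds have made 42% of their change in bond order on average. The blind forecast that the transition state would be central holds: this is a central transition state. Along the path C2-C3 lags behind C5-C1. Along the path the bonds change in one stage.

Around the ring, the same structure shows a C9-C7 bond order of 1.48 at the transition state, a C5-C9 bond order of 1.27 and a C7-C2 bond order of 1.40. For the double bond of partner B, the structure has a C1-C3 bond order of 1.33.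

Turning to charge, partner A has given up 0.03 e of charge at the transition state, and partner B has taken up 0.03 e of charge at the transition state. As for the frontier orbitals of the separate molecules, the gap from the HOMO of partner A to the LUMO of partner B at B3LYP-D3(BJ)/def2-SVP, 5.5 eV, is larger than the gap from the HOMO of partner B to the LUMO of partner A at B3LYP-D3(BJ)/def2-SVP, 4.2 eV.

Energy is the next question, and unless something else is named, an energy here is an electronic energy at ωB97M-V/def2-TZVP on geometries from B3LYP-D3(BJ)/def2-SVP in the gas phase, and a barrier is counted from the separated molecules. For the cost of reaching this shape, the 22.2 kcal/mol of electronic energy to distort partner A, the 13.5 kcal/mol of electronic energy to distort partner B and the electronic interaction energy of -23.1 kcal/mol between them add up to the barrier of 12.6 kcal/mol in electronic energy above the separated molecules at B3LYP-D3(BJ)/def2-SVP in the gas phase. With a continuum around the molecules, going from the gas phase to the SMD (solvation model based on density) continuum model of toluene at B3LYP-D3(BJ)/def2-SVP, in electronic energy, raises the barrier, counted from the separated molecules, by 1.1 kcal/mol. In the same way, going from the gas phase to the SMD (solvation model based on density) continuum model of acetonitrile at B3LYP-D3(BJ)/def2-SVP, in electronic energy, raises the barrier, counted from the separated molecules, by 1.5 kcal/mol. Over the whole step the calculation has a reaction energy in electronic energy between the separate, relaxed molecules of the two sides at ωB97M-V/def2-TZVP//B3LYP-D3(BJ)/def2-SVP in the gas phase that comes to -29.0 kcal/mol.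

Last comes the climb itself across the functionals: on the geometries optimised at B3LYP-D3(BJ)/def2-SVP, the saddle point's and those of the minima on both sides, the barrier in electronic energy above the separated molecules in the gas phase comes to 12.6 kcal/mol at B3LYP-D3(BJ)/def2-SVP, 18.0 kcal/mol at B3LYP-D3(BJ)/def2-TZVP, 18.2 kcal/mol at M06-2X/def2-TZVP, 13.9 kcal/mol at PBE0-D3(BJ)/def2-TZVP and 18.6 kcal/mol at ωB97M-V/def2-TZVP. The blind forecast of 20.0 kcal/mol for the barrier in electronic energy above the separated molecules at ωB97M-V/def2-TZVP//B3LYP-D3(BJ)/def2-SVP in the gas phase was 1.4 kcal/mol too high, which counts as a hit.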